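Only the structures, the bonds that change, the level, the medium and the question lay before the forecaster, and no number from the calculation did. The step as drawn is `[O:3]([C:7]([CH3:2])(C)C)[C:9](=[O:8])N(C[C@@H](O)COc1ccc2c(oc(C3CCCCC3)c(-c3ccccc3)c2=O)c1)C(C)C>>c1(oc2c(ccc(OC[C@@H](CN([C:9](=[O:3])[OH:8])C(C)C)O)c2)c(=O)c1-c1ccccc1)C1CCCCC1.C[C:7](=[CH2:2])C`. Read left to right, the step is a loss of isobutene from a tert-butyl carbamate.

In the reactant C9 carries a double bond to O8, a single bond to O3 and a single bond to the nitrogen. O3 is joined to C7, and C7 bears three methyl groups, one of them the C2 methyl with H2 on it. Between the two sides O8-H2 forms, while O3-C7 and C2-H2 break. C9-O8 drops to a single bond, and C9-O3 and C7-C2 each rise to a double bond.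

The forecaster reasoned that the tertiary carbon C7 would carry a developing positive charge very well. It expected O3-C7 to break well ahead of the proton transfer. The forecaster pictured a transition state like a tight ion pair, with a tert-butyl cation-like fragment on a carbamate anion-like fragment. The forecaster argued that nothing in the gas phase would support that separation of charge. The nitrogen lone pair should make O8 more basic and should help it accept the proton. The forecaster judged that breaking the carbon-oxygen bond would find only partial compensation. It inferred its barrier from that cost. It pictured O3-C7 as greatly stretched at the transition state. The forecaster expected H2 in mid-transfer and somewhat nearer C2, since it thought the methyl carbon quite acidic and O8 a good acceptor.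

Now the calculation. The origin of both energies and geometries is OrbMol v2, a neural network potential. The potential aims to copy ωB97M-V in def2-TZVPD. Electronic energies were corrected by a small network taught on similar steps at the potential's target DFT level. Barriers start from the minimum at the start of the path, as gas-phase free energy (Grimme's treatment of low modes, 298 K, 1 atm). For this carbamate the calculation arrives at a 36.6 kcal/mol barrier. The blind guess of 36.0 kcal/mol for the barrier lies 0.6 kcal/mol under the calculated value. The step as a whole carries a reaction energy that comes to 8.6 kcal/mol between the two end minima, where the products remain together as one complex. The barrier comes from a single starting conformer.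

The geometry comes next. Wiberg bond orders were taken from GFN2-xTB. Around the carbamate carbon and the two alkene carbons the calculation reports a bond order of 1.31 for C9-O8 at the saddle point, a bond order of 1.40 for C9-O3 and a bond order of 1.35 for C7-C2. The new bond to hydrogen appears with a bond order of 0.30 for O8-H2 and O8-H2 measuring 1.37 Å at the transition state. The same bond then shows O8-H2 at 0.98 Å at the end of the path.

Then comes the carbon-oxygen bond, with a bond order of 0.25 for O3-C7 at the transition state. Side by side, the pictures show O3-C7 measuring 1.46 Å at the path's reactant end and O3-C7 measuring 2.13 Å at the saddle. The guess of 2.40 Å for O3-C7 is 0.27 Å longer than the calculated value.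

The remaining bond is the carbon-hydrogen one, with a bond order of 0.53 for C2-H2. The calculation shows a C2-H2 separation of 1.09 Å at the reactant end and C2-H2 measuring 1.27 Å in the transition state. The guess of 1.28 Å for C2-H2 is 0.01 Å longer than the calculated value. The thermal terms come from the uncorrected potential.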